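`Brc1ccc([C:5]([CH:9]=[C:8]=[O:4])=[O:6])cc1.C[C:7]#[CH:2]`

Two bonds have to be made here, O6-C7 and C8-C2, and the step as drawn is `Brc1ccc([C:5]([CH:9]=[C:8]=[O:4])=[O:6])cc1.C[C:7]#[CH:2]>>C[c:7]1[o:6][c:5](-c2ccc(Br)cc2)[cH:9][c:8](=[O:4])[cH:2]1`. The step drawn here, read from left to right, is a [4+2] cycloaddition of an alpha-oxoketene with an alkyne to a 4H-pyran-4-one.

Read the left side the way you read any drawing before planning a reaction. C5 carries the bromophenyl group and its carbonyl oxygen O6. C9 bears one hydrogen and links C5 to C8, and C8 holds O4. In the alkyne, C7 carries the methyl group and C2 carries the terminal hydrogen. O6 has to reach C7, and C8 has to reach C2. The new ring has six atoms: O6, C5, C9, C8, C2 and C7. Around that ring the drawn bonds change as well: O6-C5 drops to a single bond, C5-C9 rises to a double bond, C9-C8 drops to a single bond and C7-C2 drops to a double bond. In the product, the methyl group and the bromophenyl group stand on the two ring carbons on either side of the ring oxygen.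

How high is the pass that leads there, and how much does that figure depend on the level chosen? The saddle point and the minima on both sides were optimised at B3LYP-D3(BJ)/def2-SVP, and those structures were kept. M06-2X/6-31G(d) and ωB97X-D/def2-TZVP enter as single-point energies on them. The level is B3LYP-D3(BJ)/def2-SVP in the gas phase and the energies are given in electronic energy, unless something else is named; a barrier is counted from the separated molecules.

Start with the first of the two single-point levels. Set against B3LYP-D3(BJ)/def2-SVP, M06-2X/6-31G(d)//B3LYP-D3(BJ)/def2-SVP raises the barrier, counted from the separated molecules, by 4.4 kcal/mol, both in electronic energy in the gas phase. Now the second. Set against B3LYP-D3(BJ)/def2-SVP, ωB97X-D/def2-TZVP//B3LYP-D3(BJ)/def2-SVP raises the barrier, counted from the separated molecules, by 8.2 kcal/mol, both in electronic energy in the gas phase. And what are the barriers themselves, beginning with the level that supplied the structures? Keeping the structures of the saddle point and of the minima on both sides as B3LYP-D3(BJ)/def2-SVP gave them, the barrier in electronic energy above the separated molecules in the gas phase is 12.0 kcal/mol at B3LYP-D3(BJ)/def2-SVP, 16.3 kcal/mol at M06-2X/6-31G(d) and 20.2 kcal/mol at ωB97X-D/def2-TZVP.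

What about the whole step, from the two starting molecules to the finished ring? For this reaction the calculation has a -63.6 kcal/mol reaction energy in electronic energy between the separate, relaxed molecules of the two sides at B3LYP-D3(BJ)/def2-SVP in the gas phase. Next comes a -64.5 kcal/mol reaction energy in electronic energy between the separate, relaxed molecules of the two sides at M06-2X/6-31G(d)//B3LYP-D3(BJ)/def2-SVP in the gas phase. The final entry for this step is a -58.0 kcal/mol reaction energy in electronic energy between the separate, relaxed molecules of the two sides at ωB97X-D/def2-TZVP//B3LYP-D3(BJ)/def2-SVP in the gas phase.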